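On seeing `CS[C:8](=[S:6])[O:2][C@H:5](C(C)=O)[CH2:4]c1ccccc1>>CS[C:8]([SH:6])=[O:2].CC(=O)/[CH:5]=[CH:4]\c1ccccc1`, one would first expect a ring of six atoms at the transition state. As drawn, from left to right, this step is a Chugaev elimination.

C5 carries the acetyl group and C4 carries the phenyl group. H4 sits on C4. S6 is the thiocarbonyl sulfur on C8, and C8 is tied through O2 to C5. As drawn, H4-S6 forms, and H4-C4 and C5-O2 break; C4-C5 rises to a double bond, O2-C8 rises to a double bond and C8-S6 drops to a single bond.

What should the step cost? The forecaster reasoned that nothing would ionize. It expected the main cost to lie in stretching the carbon-oxygen bond while the sulfur captured the hydrogen. The forecaster argued that a product alkene conjugated with both the ketone and the phenyl group should bring the barrier down.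

How should the bonds stand at the top? The forecaster reasoned that the phenyl group on C4 would assist the removal of H4. The acetyl group on C5 should resist positive character at C5, and the forecaster thought that C5-O2 would lag for that reason. The forecaster concluded that H4-C4 would be well stretched and that C5-O2 would be moderately lengthened. It judged that the two bond changes would balance around the midpoint, and that the transition state would be central.

How high is the barrier in the calculation? What follows is electronic energy at ωB97M-V/def2-TZVP on geometries from B3LYP-D3(BJ)/def2-SVP in the gas phase wherever nothing else is named, with each barrier counted from the reactant at its lowest located minimum. On the geometries optimised at B3LYP-D3(BJ)/def2-SVP, the saddle point's and those of the minima on both sides, the barrier in electronic energy above the reactant at its lowest located minimum in the gas phase comes to 43.2 kcal/mol at B3LYP-D3(BJ)/def2-SVP, 51.7 kcal/mol at M06-2X/6-311+G(d,p), 52.4 kcal/mol at M06-2X/def2-TZVP, 45.6 kcal/mol at PBE0-D3(BJ)/def2-TZVP and 51.0 kcal/mol at ωB97M-V/def2-TZVP. The blind forecast of 31.0 kcal/mol for the barrier in electronic energy above the reactant at its lowest located minimum at ωB97M-V/def2-TZVP//B3LYP-D3(BJ)/def2-SVP in the gas phase lies 20.0 kcal/mol under the calculated value.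

The two ends of the step are related by a reaction energy in electronic energy between the separate, relaxed molecules of the two sides at ωB97M-V/def2-TZVP//B3LYP-D3(BJ)/def2-SVP in the gas phase that comes to 16.1 kcal/mol.

Where does the calculation place the breaking carbon-hydrogen bond? Along the path it runs from H4-C4 at 1.10 Å at the reactant end of the path to H4-C4 at 1.22 Å at the transition state. The forecast of 1.40 Å for H4-C4 is 0.18 Å longer than the calculated value.

And the carbon-oxygen bond? On that side the path runs from C5-O2 at 1.44 Å at the reactant end of the path to C5-O2 at 2.06 Å at the transition state. The forecast of 1.97 Å for C5-O2 is 0.09 Å shorter than the calculated value and counts as a hit.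

Where has the hydrogen got to on the sulfur side? The optimised saddle point has H4-S6 at 1.85 Å, and the path closes with H4-S6 at 1.35 Å at the product end of the path.

What do the bond orders add? The charges are IAO charges and the bond orders are of Wiberg's kind, in the IAO basis, at B3LYP-D3(BJ)/def2-SVP. The sulfur holds the hydrogen with a bond order of 0.28 for H4-S6 at the transition state. The bond order of C5-O2 at the transition state, 0.32, is smaller than that of H4-C4, 0.60. The remaining bonds of the ring show a bond order of 1.28 for C4-C5 at the transition state, a bond order of 1.47 for O2-C8 and a bond order of 1.32 for C8-S6. O2 carries a charge of -0.30 e on O2 at the reactant end of the path and then a charge of -0.43 e on O2 at the transition state.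

How far along does that leave each bond? C5-O2 has covered 64% of the way to its product bond order. At the hydrogen, H4-C4 has covered 36% of the way to its product bond order, and H4-S6 has covered 29% of the way to its product bond order. The forecaster's guess that C5-O2 would lag does not hold: by bond order it is ahead of both. On average the three forming and breaking bonds stand at 43% of their change in bond order, with a synchronicity of 0.75 at the transition state. Along the path the bonds change in one stage. The blind forecast that the transition state would be central holds: the transition state is central.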